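`C[O:3][C:6][CH2:1]c1cccc(C(F)(F)F)c1`

The bonds at stake are H1-C6, which has to be made, and H1-C1, which has to be broken, in this reaction as drawn: `C[O:3][C:6][CH2:1]c1cccc(C(F)(F)F)c1>>C[O:3]/[CH:6]=[CH:1]/c1cccc(C(F)(F)F)c1`. As drawn, from left to right, this step is a 1,2-shift of hydrogen in a singlet carbene. C6 is the carbene carbon of the reactant. It has two neighbours, O3 and C1, and carries no hydrogen. O3 is the oxygen of a methoxy group, with its methyl group on the side away from C6. C1 is a methylene carbon with two hydrogens, H1 among them, and its remaining bond goes to a benzene ring. That ring carries a trifluoromethyl group in the meta position relative to the carbon attached to C1. Neither structure carries a formal charge as drawn. H1 is the one atom that changes its partner: it starts on C1 and ends on C6, and these two carbons are directly bonded to each other. The second hydrogen on C1 stays where it is on both sides of the arrow, and so do the methyl group, the ring and the trifluoromethyl group. O3-C6 is drawn as a single bond on both sides. In the product, an enol ether, C1-C6 rises to a double bond. C6 now bears the former H1 and the methoxy group, and C1 bears the ring and one hydrogen. As drawn, the methoxy group and the ring stand on opposite sides of the new double bond. Gas phase, electronic energies, barriers from the reactant at its lowest located minimum; the geometries come from B3LYP-D3(BJ)/def2-SVP. This step's barrier reads 18.5 kcal/mol at B3LYP/def2-SVP and 18.7 kcal/mol at B3LYP-D3(BJ)/def2-SVP, a move by +0.2 kcal/mol. Eight of ten of the 117 steps of its class computed alike show a move between 0.0 kcal/mol and +1.3 kcal/mol, with a median of +0.3 kcal/mol: this step lies inside that span. The class's median move, +0.3 kcal/mol, is small: what counts on a next step of this class computed alike is the allowance: the barrier at B3LYP/def2-SVP with the median added came within 1.0 kcal/mol of the barrier at B3LYP-D3(BJ)/def2-SVP in eight of ten or more of these steps. On this step itself 18.5 kcal/mol with the median added gives 18.8 kcal/mol, 0.1 kcal/mol from the 18.7 kcal/mol at B3LYP-D3(BJ)/def2-SVP: within that allowance; without the median added the miss is 0.2 kcal/mol; this step is one of the 117 steps counted.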